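The cyclopropyl member is drawn as `Br[C:5]([CH:6]=[CH2:2])=[CH2:9].C1CC1[CH:4]=[O:7]>>Br[C:5]1=[CH:6][CH2:2][O:7][C@@H:4](C2CC2)[CH2:9]1`, and the methoxymethyl member as `Br[C:5]([CH:6]=[CH2:2])=[CH2:9].COC[CH:4]=[O:7]>>COC[C@H:4]1[CH2:9][C:5](Br)=[CH:6][CH2:2][O:7]1`. The two reactions shown share their class: either one, taken from left to right as drawn, is a hetero-Diels-Alder reaction of a diene with a heterodienophile.

The single change between the two structures is the group on C4: cyclopropyl in the cyclopropyl member, methoxymethyl in the methoxymethyl member. In each reaction the left-hand side holds two molecules: the diene with bromine on C5, whose chain runs C9, C5, C6, C2, and an aldehyde whose carbonyl unit is C4 and O7. The right-hand side holds one molecule, with a ring of six atoms: C5, C6, C2, O7, C4 and C9. For both members the right-hand side has two bonds that the left-hand side has not: C9-C4 forms and C2-O7 forms. No link between two atoms is gone; what is gone is three double bonds. C9-C5 drops to a single bond, C6-C2 drops to a single bond and C4-O7 drops to a single bond, while C5-C6 rises to a double bond. The changed group sits directly on an atom whose bonds change, on each side: on the left-hand side C4 is the carbonyl carbon, and on the right-hand side C4 is the ring carbon between O7 and C9.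

Structures are not part of the comparison: reactants and products are those of B3LYP-D3(BJ)/def2-SVP, and so are the harmonic frequencies; what is compared throughout is the reaction energy at B3LYP-D3(BJ)/def2-SVP in the gas phase; either member's reaction energy is a difference between the separate, relaxed molecules of the two sides: right-hand side less left-hand side; a difference of 1.0 kcal/mol or less is too close to call; above that, the lower reaction energy is the more negative or less positive one; free energy is meant at 298.15 K, with each molecule as an ideal gas at 1 atm; a product that is one molecule has less free motion than the two reactants had, and only the free energy counts that loss of entropy. The reaction energies in electronic energy are -25.5 kcal/mol (the cyclopropyl member) and -31.0 kcal/mol (the methoxymethyl member), so that the methoxymethyl member lies 5.5 kcal/mol lower. In free energy, -6.5 kcal/mol is computed as the reaction energy of the cyclopropyl member, -11.8 kcal/mol as that of the methoxymethyl member: a difference of 5.3 kcal/mol, and the methoxymethyl member lies lower. Subtracting the cyclopropyl member's reaction energy from the methoxymethyl member's gives the energy of a formal exchange: the methoxymethyl member's reaction forwards, the cyclopropyl member's backwards. As the kind of energy changes, the cyclopropyl member's reaction energy shifts by +19.0 kcal/mol, the methoxymethyl member's by +19.2 kcal/mol; the difference was -5.5 kcal/mol and becomes -5.3 kcal/mol: a change of 0.2 kcal/mol. The count for this class covers 479 pairs built from 470 reactions: the median sizes are 18.9 kcal/mol for the shift of a reaction energy and 0.3 kcal/mol for the change of a difference; in eight pairs out of ten the change stays at 0.7 kcal/mol or less; 337 pairs can be ranked in electronic energy, and in free energy the ranking is unchanged in 317, reversed in none and lost, as too close, in 20; that count includes this pair. On a further pair from this class, the difference in free energy can be put equal to the one in electronic energy, a rule that is off by 0.7 kcal/mol or less eight times out of ten; the ranking is kept in 317 of 337 ranked pairs; the 0.3 kcal/mol of a difference compares with 18.9 kcal/mol for a reaction energy on its own: at least double; the accuracy of the harmonic treatment is not what these counts test. Carried over unchanged, this pair's difference would be off by 0.2 kcal/mol, within the 0.7 kcal/mol allowed; the methoxymethyl member stays the lower member, in electronic energy and in free energy.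

How often such an estimate holds was counted on some computed cases of the class; for further cases it may hold less often.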